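In `C[C:5]#[N+:1][CH2-:7].CN(C)[C:4]#[N:8]>>CN(C)[C:4]1=[N:8][CH2:7][N:1]=[C:5]1C`, the bonds to be made are C5-C4 and C7-N8, and the drawing shows none that breaks outright. A methyl group stands on C5 and a dimethylamino group on C4, while C7 is a methylene end with the formal negative charge and N1 bears the formal positive one. The product is a five-membered ring.

As drawn, from left to right, this step is a 1,3-dipolar cycloaddition of a nitrile ylide to a nitrile.

Partner A is `[CH2-:7][N+:1]#[C:5]C`, which bears N1, C5 and C7, and partner B is `CN(C)[C:4]#[N:8]`, which bears C4 and N8. C4-N8 is drawn triple in partner B and double in the product, and N1-C5 is drawn triple in partner A and double in the product.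

How close do the reacting ends come at the saddle point? The calculation places them at 2.35 Å for C5-C4 and 2.21 Å for C7-N8 at the transition state. The path ends with C5-C4 measuring 1.51 Å at the product end of the path and C7-N8 measuring 1.44 Å.

The charges are IAO charges and the bond orders are of Wiberg's kind, in the IAO basis, at B3LYP-D3(BJ)/def2-SVP. How far has each new bond come at the saddle point, and does one stand further on than the other? C7-N8 and C5-C4 are about equally far along at the transition state, and the two forming bonds have made 26% of their change in bond order on average at the transition state.

Does the old framework yield as well? The bonds already present show a C4-N8 bond order of 2.51 and a C7-N1 bond order of 1.52.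

Where does this point lie between the two ends of the path? The saddle point is early, and along the path the bonds change in one stage.

Do the frontier orbitals single out one partner as the giver of electrons? Across the two pairings, the gap from the HOMO of partner A to the LUMO of partner B at B3LYP-D3(BJ)/def2-SVP, 6.3 eV, and the gap from the HOMO of partner B to the LUMO of partner A at B3LYP-D3(BJ)/def2-SVP, 6.5 eV, are about the same.

How high is the climb? Barriers are counted from the separated molecules; unless something else is named they are given in electronic energy, in the gas phase, at ωB97M-V/def2-TZVP//B3LYP-D3(BJ)/def2-SVP. The calculation arrives at a barrier of 10.1 kcal/mol in electronic energy above the separated molecules at ωB97M-V/def2-TZVP//B3LYP-D3(BJ)/def2-SVP in the gas phase.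

What does it cost to bend each partner into shape? The electronic distortion energy of partner B at B3LYP-D3(BJ)/def2-SVP in the gas phase, 10.1 kcal/mol, is smaller than that of partner A, 16.3 kcal/mol. The 16.3 kcal/mol of electronic energy to distort partner A, the 10.1 kcal/mol of electronic energy to distort partner B and the electronic interaction energy of -17.1 kcal/mol between them add up to the barrier of 9.3 kcal/mol in electronic energy above the separated molecules at B3LYP-D3(BJ)/def2-SVP in the gas phase.

Where does the step end? In the calculation, the two sides stand apart by a reaction energy of -72.6 kcal/mol in electronic energy between the separate, relaxed molecules of the two sides at ωB97M-V/def2-TZVP//B3LYP-D3(BJ)/def2-SVP in the gas phase.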